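Look at the bonds that have to be made and broken in `CC[N:1]=[N+:8]=[N-:7].C[C:4](C)=[CH2:3]>>CC[N:1]1[N:8]=[N:7][CH2:3][C:4]1(C)C`. Two new bonds are needed: N1-C4 forms, and N7-C3 forms. And what has to give way? Nothing is severed outright in this drawing. N1-N8 drops to a single bond, C4-C3 drops to a single bond, and N8-N7 is drawn as a double bond on both sides of the arrow. As drawn, from left to right, this step is a 1,3-dipolar cycloaddition of an azide to an alkene.

Now take the molecules one at a time, and keep your eye on the labels. On the left you have ethyl azide, `CC[N:1]=[N+:8]=[N-:7]`, a chain of three nitrogen atoms with an ethyl group at one end. N1 is the nitrogen that carries the ethyl group. N8 is the middle nitrogen, with a formal positive charge and no substituent. N7 is the bare end of the chain, with a formal negative charge.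

Beside it stands isobutene, `C[C:4](C)=[CH2:3]`. What does it bear at its reacting atoms? C4 carries two methyl groups and no hydrogen. C3 is a methylene end, with two hydrogens and no other group. So the two ends of the alkene are different, and you need to ask which atom goes to which. The labels tell you: the ethyl-bearing N1 is joined to the dimethyl-bearing C4, and the bare N7 is joined to the methylene end C3.

Now read the right-hand side, `CC[N:1]1[N:8]=[N:7][CH2:3][C:4]1(C)C`. Walk around its ring and you count five atoms: N1, N8, N7, C3 and C4. What do you find on them? N1 bears the ethyl group and is bonded to N8 and C4. N8 and N7 carry no substituent, and the formal charges of the azide are gone. C3 is a ring methylene, bonded to N7 and C4. C4 holds both methyl groups and stands next to N1.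

Between these two ends of the path lies the saddle point, where the reacting atoms N1, N8, N7, C3 and C4 form a ring of five atoms.

A bond's progress is the share made of its change in Wiberg bond order from end to end of the path; the energies, electronic, in the gas phase, at B3LYP-D3(BJ)/def2-SVP, count from the complex of the two partners. 19.8 kcal/mol is the barrier, -21.5 kcal/mol the reaction energy. The saddle point has N1-C4 at 2.20 Å (bond order 0.28) and N7-C3 at 2.12 Å (bond order 0.38). At the saddle point the two forming bonds have come 34% of their way on the mean; its class, 434 steps computed alike, has a median of 35%, with eight of ten from 26% to 39%: this step lies inside that span. Up to a reaction energy of -21.0 kcal/mol, their median, these steps make up the more downhill half, with saddle points at a median of 34%; the other half at 37%: in this class the bonds have come less far at the saddle points of the more downhill steps; this step is of the more downhill half. Three classes, computed alike and ordered by their median reaction energies, each with that median and, behind it, the median of how far the bonds have come at its saddle points: a diimide reduction of an alkene, 222 steps: -71.4 kcal/mol, 21%; this step's class, 434 steps: -21.0 kcal/mol, 35%; a loss of carbon monoxide from a furan-2,3-dione to an alpha-oxoketene, 158 steps: +18.8 kcal/mol, 69%. Within 9 points of the median of this step's class: there lie eight of ten or more of its steps, and so much a next step of the class has to allow for; less far the more downhill that next step is.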